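Start with what is drawn. The diene `CO[C:2]1=[CH:9]C[CH:1]=[CH:8]1` is a five-membered ring in which C9, C2, C8 and C1 make up the diene chain, and a methylene group ties C9 back to C1. The methoxy group sits on C2, an inner carbon of that chain, next to C9. The alkene `N#C/[CH:5]=[CH:7]/C#N` carries one cyano group on C5 and one on C7, on opposite sides of the double bond. In the product `CO[C:2]1=[CH:8][C@@H:1]2C[C@H:9]1[C@H:5](C#N)[C@H:7]2C#N` C9-C5 forms and C1-C7 forms. C2-C8 rises to a double bond. C9-C2 drops to a single bond, and so do C8-C1 and C5-C7. The reacting atoms close a ring of six atoms at the transition state.

The forecaster reasoned that the ring already keeps the diene in the shape needed for the addition, so that no price would be paid for getting there. It reasoned that the methoxy group should push electrons into the diene while the two cyano groups should pull them out of the alkene. With both partners tuned toward each other, the barrier was expected to lie below that of a plain pair. For the energy of reaction, the forecaster argued that trading double bonds for new single bonds should release a good deal of energy. The forecaster thought that the double bond left next to the methoxy group would help as well.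

Now to the energies, with the convention set out once: the level is ωB97M-V/def2-TZVP//B3LYP-D3(BJ)/def2-SVP in the gas phase and the energies are given in electronic energy, unless something else is named; a barrier is counted from the separated molecules. For the climb to the saddle point the calculation gives a barrier of 9.0 kcal/mol in electronic energy above the separated molecules at ωB97M-V/def2-TZVP//B3LYP-D3(BJ)/def2-SVP in the gas phase. The blind forecast of 12.0 kcal/mol for the barrier in electronic energy above the separated molecules at ωB97M-V/def2-TZVP//B3LYP-D3(BJ)/def2-SVP in the gas phase was 3.0 kcal/mol too high. On the energy of the whole step, the blind forecast of -35.0 kcal/mol for the reaction energy in electronic energy between the separate, relaxed molecules of the two sides at ωB97M-V/def2-TZVP//B3LYP-D3(BJ)/def2-SVP in the gas phase was 0.4 kcal/mol too high, which counts as a hit.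

The two molecules can also meet and form a complex before they react. Taking that complex as the starting point, the same saddle point shows a barrier of 16.0 kcal/mol in electronic energy above the complex of the two partners at ωB97M-V/def2-TZVP//B3LYP-D3(BJ)/def2-SVP in the gas phase. At the level of the geometries, counted from the complex of the two partners the barrier in electronic energy at B3LYP-D3(BJ)/def2-SVP in the gas phase is 9.5 kcal/mol higher than counted from the separated molecules. Keep basis-set superposition in mind: with a double-zeta basis, partners that sit close use each other's basis functions, so the complex and the saddle point both come out a few kcal/mol too low relative to the separated molecules.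

Next comes the method, with the geometries left alone: keeping the structures of the saddle point and of the minima on both sides as B3LYP-D3(BJ)/def2-SVP gave them, the barrier in electronic energy above the separated molecules in the gas phase is 3.6 kcal/mol at B3LYP-D3(BJ)/def2-SVP, 7.4 kcal/mol at B3LYP-D3(BJ)/def2-TZVP, 6.4 kcal/mol at M06-2X/6-311+G(d,p), 8.9 kcal/mol at ωB97X-D/6-311+G(d,p) and 9.0 kcal/mol at ωB97M-V/def2-TZVP. Solvent models come last. For toluene, going from the gas phase to a conductor-like polarizable continuum model of toluene at B3LYP-D3(BJ)/def2-SVP, in electronic energy, moves the barrier, counted from the separated molecules, by 0.4 kcal/mol, which counts as about the same. For acetonitrile, going from the gas phase to the SMD (solvation model based on density) continuum model of acetonitrile at B3LYP-D3(BJ)/def2-SVP, in electronic energy, moves the barrier, counted from the separated molecules, by 0.0 kcal/mol, which counts as about the same.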